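On the left of `COC(=O)OC(C)(C)[C:1]#[CH:4].C[S:3][OH:9]>>COC(=O)OC(C)(C)[C:1](=[CH2:4])[S@@:3](C)=[O:9]`, the terminal alkyne carbon C4 carries one hydrogen, while its neighbour C1 carries a quaternary carbon with two methyl groups and the oxygen of a methyl carbonate group. In the second molecule, S3 carries a methyl group and O9, and O9 carries H9. Partner A is `[CH:4]#[C:1]C(C)(C)OC(=O)OC`, which bears C1 and C4, and partner B is `C[S:3][OH:9]`, which bears S3, H9 and O9. The step drawn here, read from left to right, is a syn addition of a sulfenic acid to an alkyne over five centres, giving the vinyl sulfoxide.

Two bonds form, C4-H9 and C1-S3, and one breaks, O9-H9. C4-C1 is drawn triple on the left and double on the right, and S3-O9 is drawn single on the left and double on the right. H9 passes from O9 to C4, and S3 joins C1, the alkyne carbon next to the quaternary carbon. What do the three bonds look like at the saddle point? The optimised structure has lengths of 1.55 Å for C4-H9 and 2.33 Å for C1-S3 and 1.10 Å for O9-H9 at the transition state. For comparison, the ends of the path have O9-H9 at 0.97 Å at the reactant end of the path, C4-H9 at 1.10 Å at the product end of the path and C1-S3 at 1.85 Å.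

Bond orders are Wiberg bond orders in the IAO basis and charges are IAO charges, at B3LYP-D3(BJ)/def2-SVP. How far has each bond travelled toward its product bond order? C1-S3 has covered 47% of the way to its product bond order at the transition state, C4-H9 has covered 30% of the way to its product bond order, and O9-H9 has covered 31% of the way to its product bond order. Of the two bonds to H9, at the transition state, O9-H9 and C4-H9 are about equally far along, and along the path O9-H9 and C4-H9 change together. Where between reactant and product does the saddle point lie? On average the three forming and breaking bonds stand at 36% of their change in bond order at the transition state, and the transition state is early. The path runs in one stage. What motion carries the system across the saddle point? The structure has a single imaginary frequency of 435i cm-1, and C4-H9 makes up 61% of the stretching of the three forming and breaking bonds in the imaginary mode.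

Which partner gives electrons, and which takes them up? Partner B has given up 0.21 e of charge at the transition state, and partner A has taken up 0.21 e of charge at the transition state. Two orbital pairings link the partners, and the gap from the HOMO of partner A to the LUMO of partner B at B3LYP-D3(BJ)/def2-SVP, 7.5 eV, is larger than the gap from the HOMO of partner B to the LUMO of partner A at B3LYP-D3(BJ)/def2-SVP, 6.7 eV.

Read every energy as enthalpy at M06-2X/def2-TZVP on geometries from B3LYP-D3(BJ)/def2-SVP in the gas phase unless the sentence names something else, and every barrier as measured from the separated molecules. What does it cost to bend each partner into shape? The electronic distortion energy of partner A at B3LYP-D3(BJ)/def2-SVP in the gas phase, 20.0 kcal/mol, is larger than that of partner B, 11.7 kcal/mol. The calculation also finds an electronic interaction energy of -29.8 kcal/mol between the two distorted partners at the transition state at B3LYP-D3(BJ)/def2-SVP in the gas phase. How high is the barrier? The calculation gives a 7.9 kcal/mol barrier in enthalpy above the separated molecules at M06-2X/def2-TZVP//B3LYP-D3(BJ)/def2-SVP in the gas phase. Where does the step end? In the calculation, the step closes with a reaction energy of -27.7 kcal/mol in enthalpy between the separate, relaxed molecules of the two sides at M06-2X/def2-TZVP//B3LYP-D3(BJ)/def2-SVP in the gas phase.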